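A: Start with the bonds of this step: `C/[N:4]=[C:7](\C1CC1)[CH-:2][N+:9]#[C:1]c1ccc(Cl)cc1>>C[n:4]1[c:7](C2CC2)[cH:2][n:9][c:1]1-c1ccc(Cl)cc1`. C1-N4 forms and closes the ring. It is the one new bond, and the atoms of every other bond stay joined.

B: Which bonds change in the drawing, then?

A: C2-C7 rises to a double bond and C7-N4 drops to a single bond. C1-N9 is drawn as a triple bond on the left and as a double bond in the ring on the right. The drawn product has a five-membered ring. The step drawn here, read from left to right, is a ring closure of a C-imidoyl nitrile ylide to an imidazole.

B: What sits on the reacting atoms?

A: A methyl group stands on N4, a cyclopropyl group on C7 and a chlorophenyl group on C1. C2 bears a hydrogen and the drawn minus sign, N9 the drawn plus sign. For what comes next, by bond order is meant the Wiberg bond order in the IAO basis, by charge the IAO charge, at B3LYP-D3(BJ)/def2-SVP.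

B: Then three questions. How far apart are C1 and N4 at the saddle point? How far have the bonds moved there? And which way does charge go between those two atoms on the way up?

A: The optimised saddle point has a C1-N4 distance of 2.73 Å at the transition state, and the path ends with a C1-N4 distance of 1.38 Å at the product end of the path.

B: And the bond orders at that point?

A: The new bond stands at a bond order of 0.12 for C1-N4 at the transition state, and C1-N4 has covered 5% of the way to its product bond order. The three other bonds show a bond order of 1.15 for C2-C7, a bond order of 2.20 for C1-N9 and a bond order of 1.68 for C7-N4. The transition state is early.

B: Now the charges on the two atoms that join.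

A: The calculation has C1 with a charge of 0.02 e at the reactant end of the path and C1 with a charge of 0.17 e at the transition state. On the other partner of the new bond it has N4 with a charge of -0.34 e at the reactant end of the path and N4 with a charge of -0.37 e at the transition state.

B: How high is the barrier?

A: Energies are given in electronic energy at ωB97M-V/def2-TZVP//B3LYP-D3(BJ)/def2-SVP in the gas phase and a barrier is counted from the reactant at its lowest located minimum, unless something else is named. The calculation finds a barrier that comes to 2.9 kcal/mol in electronic energy above the reactant at its lowest located minimum at ωB97M-V/def2-TZVP//B3LYP-D3(BJ)/def2-SVP in the gas phase.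

B: And where does the step end?

A: Computed, the step closes with a -68.6 kcal/mol reaction energy in electronic energy between the reactant and the product, each at its lowest located minimum at ωB97M-V/def2-TZVP//B3LYP-D3(BJ)/def2-SVP in the gas phase.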